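The groups on and next to the reacting atoms can be read off the step as drawn: `C[Si](C)(C)O[C:3]1=[CH:4][CH2:6][S:9](=O)(=O)[CH2:5]1>>C[Si](C)(C)O[C:3]([CH:4]=[CH2:6])=[CH2:5].O=[S:9]=O`. As drawn, from left to right, this step is a cheletropic loss of sulfur dioxide from a 3-sulfolene to a diene.

The reactant is a single ring of five members, running C3, C4, C6, S9, C5 and back to C3. Sulfur S9 is the one heteroatom in that ring. It carries two oxo oxygens, which makes it a sulfonyl centre, and beyond C5 and C6 it bears no carbon. C3 carries the trimethylsilyloxy group, attached through its oxygen, and this is the one substituent on the carbon part of the ring. C3 is doubly bonded to C4, which carries one hydrogen. C5 and C6 are both methylene carbons, each bonded to S9 on one side. On the other side C5 is joined to C3 and C6 is joined to C4. The two carbons flanking the sulfur therefore differ in their neighbours: C5 stands next to the carbon with the silyloxy group, C6 next to the carbon with the hydrogen.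

Two bonds break in this step, C6-S9 and C5-S9, and S9 departs with both of its oxygens as sulfur dioxide, `O=S=O`. C6-C4 rises to a double bond, C3-C5 rises to a double bond, and C4-C3 drops to a single bond. What is new in the diene `[CH2:6]=[CH:4][C:3](=[CH2:5])O[Si](C)(C)C` is an open carbon chain with two methylene ends, C5 and C6, while C3 still bears the trimethylsilyloxy group and C4 its hydrogen.

Barriers from the reactant at its lowest located minimum, in electronic energy, in the gas phase, on geometries optimised at B3LYP-D3(BJ)/def2-SVP. At M06-2X/def2-TZVP this step's barrier is 29.3 kcal/mol, at ωB97M-V/def2-TZVP 31.3 kcal/mol: a move by +2.0 kcal/mol. Its class, 477 steps computed alike, has a median of +2.1 kcal/mol for that change, with eight of ten from +1.7 kcal/mol to +2.7 kcal/mol: this step lies inside that span. Add the class's median to a barrier at M06-2X/def2-TZVP: in eight of ten or more of these steps the sum lay within 0.6 kcal/mol of the barrier at ωB97M-V/def2-TZVP; on a next step of the class allow for as much. Held against this step: the sum, 31.4 kcal/mol, lies 0.1 kcal/mol from the barrier at ωB97M-V/def2-TZVP, 31.3 kcal/mol: inside the allowance.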